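`[Ni:4](<-[C:3]1N(C=CN1c1c(cc(C)cc1C)C)c1c(cc(C)cc1C)C)([Br:6])[CH2:1][CH2:5]c1cnc(cc1)Nc1nc(-c2cccnn2)c(Cl)s1`

The organic partner is an alkyl chain held on Ni4 through C1. Its other carbon, C5, carries a pyridine ring, and an amino bridge joins that ring to a thiazole bearing chlorine and a pyridazine ring. Ni4 holds no bond to any ring nitrogen of this partner. The whole step is set out here: `[Ni:4](<-[C:3]1N(C=CN1c1c(cc(C)cc1C)C)c1c(cc(C)cc1C)C)([Br:6])[CH2:1][CH2:5]c1cnc(cc1)Nc1nc(-c2cccnn2)c(Cl)s1>>[NiH:4]<-1(<-[C:3]2N(C=CN2c2c(cc(cc2C)C)C)c2c(cc(cc2C)C)C)(<-[CH2:1]=[CH:5]1c1ccc(Nc2sc(Cl)c(n2)-c2cccnn2)nc1)[Br:6]`. As drawn, the step is a beta-hydride elimination at nickel. The atoms bonded to Ni4 in the starting drawing are C1, C3 and Br6. The ligands on Ni4 at the start include a dimesityl imidazolylidene carbene and bromide. Each mesityl ring is attached through a nitrogen of the carbene ring, and C3 lies between those nitrogens. Behind both energies and geometries stands OrbMol v2, which is a neural network potential. Attention turns to the atoms that move. In the drawing Ni4-H5 forms while C5-H5 breaks; C5 joins Ni4 as part of the bound alkene. The pyridine ring stays on C5, and C3 and Br6 stay on Ni4 in both drawings.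

The drawing leaves several matters open. What already links H5 and C5 to the metal before the step begins? Though it is not drawn, at the start H5 and C5 are already held by Ni4, an agostic contact. Which spin state do the points share? All three points were computed with paired spins, as a singlet. How are the groups on Ni4 placed relative to one another, and which other arrangements enter the account? At the start C1 stands across Ni4 from C3, at the end the former H5 from Br6, and no rearranged form was computed.

The geometry can now be read point by point, beginning with the bond being given up. In the first minimum C5-H5 measures 1.22 Å, and in the first minimum Ni4-C5 comes to 2.11 Å. The saddle-point length of C5-H5 is left out, as the method fixes it less well. Attention then moves to the hydrogen on its way to the metal. In the first minimum Ni4-H5 is 1.62 Å, at the transition state 1.44 Å, in the second minimum 1.44 Å. The chain and its hold on the metal come next. Ni4-C1 runs from 1.88 Å in the first minimum to 2.00 Å at the saddle, and C1-C5 comes to 1.39 Å at the transition state, against 1.48 Å in the first minimum and 1.36 Å in the second minimum. The remaining ligands complete the picture. At the saddle point Ni4-C3 is 1.90 Å; it is 1.95 Å in the first minimum and 1.87 Å in the second minimum, and Ni4-Br6 moves from 2.30 Å through 2.36 Å at the transition state to 2.39 Å. The last geometric entry concerns the carbene carbon, the metal and the migrating hydrogen. In the first minimum the angle C3-Ni4-H5 is 88°, at the saddle point 83°, in the second minimum 78°.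

OrbMol v2 approximates ωB97M-V/def2-TZVPD; a small network trained at that level on similar steps corrected its electronic energies. The energies of the step come next. Gas-phase electronic energy is meant, counted from the starting form. The forward direction carries an activation barrier of 3.2 kcal/mol. A single starting conformer lies behind the barrier. Counted from the start, the final form is 1.1 kcal/mol higher. In one direction, forward or back, the barrier is near the error of the method, and zero-point energy is missing from the electronic energies, and a hydrogen moves in this step. The earlier and later steps of the cycle were not computed.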